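`[CH2:7]=[CH:8][CH:9]=[CH2:3].C[N:2]=[O:4]>>C[N:2]1[CH2:7][CH:8]=[CH:9][CH2:3][O:4]1`

`F/[CH:3]=[CH:9]/[CH:8]=[CH2:7].C[N:2]=[O:4]>>C[N:2]1[CH2:7][CH:8]=[CH:9][C@H:3](F)[O:4]1`

The two reactions shown share their class: either one, taken from left to right as drawn, is a hetero-Diels-Alder reaction of a diene with a heterodienophile.

The single change between the two structures sits on C3: a hydrogen atom of the hydrogen member is a fluorine atom in the fluoro member. On the left-hand side of each reaction stand two separate molecules, the diene, with double bonds C7-C8 and C9-C3, and the heterodienophile, with N2 double-bonded to O4. On the right-hand side stands one molecule, a six-membered ring of N2, C7, C8, C9, C3 and O4. In both members the right-hand side has two new bonds, C7-N2 and C3-O4. C7-C8, C9-C3 and N2-O4 each drop to a single bond, and C8-C9 rises to a double bond. The fluorine atom of the fluoro member stands on C3 on both sides, directly on an atom whose bonds change: the end carbon of the diene chain on the left, and on the right the ring carbon bound to O4.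

In the solvent model no structure is relaxed again: reactants and products stand as optimised in the gas phase; reaction energies are ranked with their signs, the more negative being the lower, and not ranked at 1.0 kcal/mol or less apart; for both members the reaction energy is taken between the separate, relaxed molecules of the two sides, right-hand side less left-hand side; only the medium changes; the reaction energies stay electronic and at B3LYP-D3(BJ)/def2-SVP. For the reaction energy in the gas phase the calculation returns -36.1 kcal/mol for the hydrogen member and -42.2 kcal/mol for the fluoro member; the fluoro member's reaction energy is the lower of the two, by 6.1 kcal/mol. In a conductor-like polarizable continuum model of toluene the reaction energy of the hydrogen member is -35.3 kcal/mol and that of the fluoro member -42.0 kcal/mol; the two differ by 6.7 kcal/mol, with the fluoro member the lower. The fluoro member's reaction energy less the hydrogen member's equals the energy of an exchange on paper, in which the fluoro member's reaction runs forwards and the hydrogen member's backwards. The step from the gas phase to the conductor-like model of toluene changes the reaction energy of the hydrogen member by +0.8 kcal/mol and that of the fluoro member by +0.2 kcal/mol; the difference reads -6.1 kcal/mol in the gas phase and -6.7 kcal/mol in the conductor-like model of toluene and so changes by 0.6 kcal/mol. For this class the count runs over 479 pairs, which draw on 470 reactions: a pair's difference changes by a median of 0.3 kcal/mol, against 1.1 kcal/mol for a reaction energy alone, both as sizes; in eight pairs out of ten the change is 0.7 kcal/mol or less; 337 pairs can be ranked in the gas phase, and in the conductor-like model of toluene the ranking is unchanged in 324, reversed in none and lost, as too close, in 13; that count includes this pair. If a further pair from the class is to be judged, the difference in the gas phase is kept as the estimate in the conductor-like model of toluene, with 0.7 kcal/mol either way covering eight cases out of ten; the ranking is kept in 324 of 337 ranked pairs; the 0.3 kcal/mol of a difference compares with 1.1 kcal/mol for a reaction energy on its own: at least double; the 0.7 kcal/mol reflects how the differences scatter, not how accurate the continuum model is. The rule, applied to this pair, misses by 0.6 kcal/mol, within the 0.7 kcal/mol allowed; the ranking is the same both times: the fluoro member lies lower in the gas phase and in the conductor-like model of toluene.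

How often such an estimate holds was counted on some computed cases of the class; for further cases it may hold less often.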